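Trust nothing here that has not been counted off a drawing. `C[CH:4]([NH2:2])[NH:11][NH:12]O>>C[CH-:4]/[NH+:11]=[N:12]\O.[NH3:2]` is the first reaction, and `C=[C:8](C)[NH:10][C:13](=O)[N:5](C)O>>C=[C:8](C)[N:5](C)O.O=[C:13]=[NH:10]` is the second reaction. Does the step that sheds ammonia or the step that sheds isocyanic acid stand behind the higher free-energy barrier, and how wide is the gap between them?

Begin with the first reaction and check it atom by atom. Its reactant is an open chain, with no ring anywhere. C4 carries a methyl group, one hydrogen, the amino group built on N2, and N11. N11 bears one hydrogen and links on to N12. N12 bears a hydroxyl group and H12. The chain therefore holds three nitrogens, and each of them carries hydrogen: N2 in its amino group, N11 its own single one, N12 the named H12. The remaining bonds to hydrogen sit on the methyl group, on C4 and on the hydroxyl oxygen.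

Now hold the two sides of the arrow against each other. H12 leaves N12 and lands on N2. N12-H12 breaks and N2-H12 forms. C4-N2 breaks in the same step, and N2 departs with its new hydrogen, and the two it already had, as ammonia. Two bonds break and one forms. What stays behind is the chain of C4, N11 and N12, still with its methyl group and its hydroxyl group. Its drawing is new in three ways: a negative charge on C4, a positive charge on N11, and a double bond joining N11 to N12. The reactant has a single bond there and carries no charges.

The second reaction gets the same audit. Its reactant is a urea: C13 carries the carbonyl oxygen and stands between N10 and N5. N10 bears one hydrogen and C8. C8 carries a methyl group and a double bond to a methylene end. N5 bears a methyl group and a hydroxyl group, and it has no hydrogen of its own. The bonds to hydrogen thus sit on the two methyl groups, the methylene end, N10 and the hydroxyl oxygen.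

Across the arrow, N5-C8 forms, N10-C8 breaks and N5-C13 breaks. Again two bonds break and one forms. N10-C13 rises to a double bond. C13 now has double bonds to its oxygen and to N10, and that unit, with the hydrogen still on N10, is isocyanic acid. What stays behind is N5 with its methyl group and its hydroxyl group, now joined to C8, which has brought along its own methyl group and methylene end. The group on C8 has simply changed nitrogens, and the carbon-carbon double bond comes through unchanged.

Lay the drawings next to each other and the common ground is easy to audit. Each reactant holds a hydroxyl group on a nitrogen, and each keeps that group through the change. Each sheds a fragment that contains nitrogen. Each has a methyl group that stands apart from the bonds that change.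

The contrasts are just as plain. The first chain has a nitrogen bonded to a nitrogen, and the urea has its nitrogens apart, with a carbonyl carbon between them. The urea holds a carbonyl group and a carbon-carbon double bond, and the first chain holds neither. The first reaction ends with charges in its drawing, and nothing in the second reaction is drawn with a charge. In the first reaction a hydrogen travels from nitrogen to nitrogen, and in the second every hydrogen keeps its atom, while a carbon group does the travelling.

A sceptic asks on what terms these two chains were put side by side, and the terms are these: in the first reaction a hydrogen is among the atoms whose bonds form or break, in the second reaction none is; both start from one molecule and end as more than one; the two are paired because their electronic barriers lie within 5.0 kcal/mol, their heavy atoms within three, they share no molecule and are not of one class.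

All barriers here stand at ωB97M-V/def2-TZVP on geometries from B3LYP-D3(BJ)/def2-SVP in the gas phase; each barrier is counted from the minimum at the reactant end of the path. A frequency calculation at B3LYP-D3(BJ)/def2-SVP gives the zero-point and thermal terms; the temperature is 298.15 K.

From electronic energy to free energy, the first reaction's barrier in kcal/mol reads 55.3 (electronic energy), 51.3 (zero-point energy added), 51.3 (enthalpy), 51.5 (free energy, harmonic, 1 atm), 51.4 (free energy, low modes after Grimme, 1 M).

The barrier of the second reaction, kind by kind, in kcal/mol: 56.3 (electronic energy), 54.6 (with zero-point energy), 53.9 (enthalpy), 55.6 (free energy, harmonic, 1 atm), 55.6 (free energy, low modes after Grimme, 1 M).

A move of the standard state from 1 atm to 1 M changes neither free-energy barrier: one species goes in and one saddle point comes out in each reaction. Apart from the standard state, the last step moves the first reaction's barrier by about -0.1 and the second's by about -0.1 kcal/mol: the low modes' treatment after Grimme.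

The two barriers, within 1.0 kcal/mol of each other in electronic energy, lie 4.2 kcal/mol apart in free energy (low modes after Grimme, 1 M), the second reaction's the higher. Step by step, the first reaction's barrier less the second's changes by -2.3 with zero-point energy, by +0.7 on the way to enthalpy, by -1.5 on the way to free energy and by -0.1 kcal/mol in the last step: together -3.2 kcal/mol, from -1.0 kcal/mol in electronic energy to -4.2 kcal/mol in free energy (low modes after Grimme, 1 M); a plus raises the first reaction's barrier against the second's. The largest of the four parts is that of zero-point energy; in 81 of every 100 pairs of this kind (a hydrogen at the changing bonds in one reaction alone; both from one molecule to more than one) chosen as this one is, computed alike, in which one step leads at all, the same step leads; zero-point energy and the step to enthalpy pull against each other. With zero-point energy the first reaction's barrier changes by -4.0 and the second reaction's by -1.7 kcal/mol: the lower step is the first reaction's.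

In the chain that sheds ammonia, N12-H12 is the bond from the hydroxyl-bearing nitrogen to its hydrogen, and N11 stands next to that nitrogen. Counted off the drawings, the first reaction has nine bonds to hydrogen at its start and the second ten. Above 2,500 cm-1 the first reaction has nine modes in the reactant and eight at the saddle point, the second ten and ten; in both the first count equals the number of bonds to hydrogen atoms; the first reaction has one such mode fewer at its saddle point and one bond to hydrogen that breaks, N12-H12; the second reaction has none fewer and none that breaks. The modes above 2,500 cm-1 move the first reaction's barrier by -4.5 and the second's by -0.8 kcal/mol: the first reaction's part is the lower; all other modes together move the first's by +0.5 and the second's by -0.9 kcal/mol. The zero-point step is the lower where a hydrogen is among the atoms whose bonds form or break, as in 82 of 100 pairs of this kind; here every pair of the kind is counted, whichever step leads, and only the two zero-point steps are compared. Stretches of bonds to hydrogen make up the modes above 2,500 cm-1; the first reaction's saddle point has one such stretch fewer than the reactant, that of the bond to hydrogen that breaks, and that stretch's zero-point energy comes off the barrier; the modes above 2,500 cm-1 put 3.7 kcal/mol between the two zero-point steps, and all other modes together close 1.4 kcal/mol of that gap again.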